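`C/[N:8]=[C:3](\C)[O:5][C:4](=O)c1cccc(C#N)c1`

N8-C4 and O5-C4 are the two bonds to be made and broken in `C/[N:8]=[C:3](\C)[O:5][C:4](=O)c1cccc(C#N)c1>>C[N:8]([C:3](C)=[O:5])[C:4](=O)c1cccc(C#N)c1`. As drawn, from left to right, this step is a Mumm rearrangement.

The reactant, `C/[N:8]=[C:3](\C)[O:5][C:4](=O)c1cccc(C#N)c1`, is an open-chain isoimide. Its nitrogen, N8, carries a methyl group and stands double-bonded to C3, and it has two neighbours in all. C3 carries another methyl group and is singly bonded to O5. O5 has two carbon neighbours, C3 and the carbonyl carbon C4, and it links the two halves of the molecule. C4 carries a doubly bonded oxygen atom that has no label, and it is attached directly to a benzene ring. That ring bears a cyano group meta to the carbon that holds C4.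

The product, `C[C:3](=[O:5])[N:8](C)[C:4](=O)c1cccc(C#N)c1`, is an imide and an isomer of the reactant, with one molecule on each side of the arrow. Its nitrogen has three carbon neighbours: the methyl carbon, C3 and C4. On this side N8-C4 is the new bond, and O5-C4 is lost: C4 passes from O5 to N8. C3-O5 rises to a double bond, and C3-N8 drops to a single bond. O5 ends with C3 as its one neighbour, as the carbonyl oxygen of an acetyl group on N8. C4 ends as the carbonyl carbon of a meta-cyanobenzoyl group on the same nitrogen.

A reaction energy is the difference between the reactant and the product, each at its lowest located minimum; the energies are electronic, in the gas phase; only the level of the energy changes: the geometries are those of B3LYP-D3(BJ)/def2-SVP. At B3LYP/def2-SVP this step's reaction energy is -13.0 kcal/mol; at B3LYP-D3(BJ)/def2-SVP it is -15.6 kcal/mol: the reaction energy shifts by -2.6 kcal/mol. Within the class, over 147 counted steps, the same change of level shifts the reaction energy by -2.5 kcal/mol in the median, by -3.3 kcal/mol to -1.1 kcal/mol in eight of ten; this step is among those counted and lies inside that span. On a further step of the class, take 2.5 kcal/mol off the value at B3LYP/def2-SVP, and the result estimates its reaction energy at B3LYP-D3(BJ)/def2-SVP, usually to within 1.4 kcal/mol, that span's farthest reach from its median; such a margin covers the move from one level to the other and says nothing of the error left at the second. Applied to this step, the rule turns -13.0 kcal/mol into -15.5 kcal/mol (less 2.5 kcal/mol); at B3LYP-D3(BJ)/def2-SVP the calculation gives -15.6 kcal/mol; the difference, 0.1 kcal/mol, is inside the margin.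

How often such an estimate holds was counted on some computed cases of the class; for further cases it may hold less often.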